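Which bonds change in the step `N[C:2]1(/[C:5]([OH:4])=[CH:6]\O)CC1>>[H]/[O+:4]=[C-:5]/[CH:6](O)[C:2]1(N)CC1`, and what barrier does the calculation give for it? C2-C6 has to be made and C2-C5 has to be broken. In this step a carbon-carbon bond forms, a carbon-carbon bond breaks, a carbon-oxygen single bond becomes a double bond and a carbon-carbon double bond becomes a single bond; the steps of its class, steps that start from one molecule, taken from a public data set and computed anew, all share this pattern of bonds between the same elements. In the steps of one class the same bonds change and the same ones share an atom; the members have at most 10 non-hydrogen atoms. The reactant is a cyclopropane with both of its substituents on one ring carbon, C2: an amino group and a chain of two carbons. C5 is the chain carbon bonded to C2, and C6 stands at the free end of the chain. C5 and C6 are joined by a double bond. C5 carries the hydroxyl oxygen O4, and C6 carries a second hydroxyl group and one hydrogen. At the saddle point C2, C5 and C6 form a three-membered ring, with O4 outside it. C5-C6 drops to a single bond and C5-O4 rises to a double bond. In the product C6 is a saturated carbon bearing C2, C5, its hydroxyl group and its hydrogen. C5 bears only O4 and C6, has no hydrogen and is drawn with a formal negative charge, while O4 bears one hydrogen and is drawn with a formal positive charge. Geometries from B3LYP-D3(BJ)/def2-SVP; on them electronic energies in the gas phase, barriers from the minimum at the reactant end of the path. This step's barrier is 65.9 kcal/mol at M06-2X/def2-TZVP and 64.7 kcal/mol at ωB97M-V/def2-TZVP: it moves by -1.2 kcal/mol. The class's own record, 73 steps computed alike: a median move of -1.0 kcal/mol, eight of ten from -1.7 kcal/mol to 0.0 kcal/mol: this step lies inside that span. Take the barrier at M06-2X/def2-TZVP of a next step computed alike and add the median of its class; the barrier at ωB97M-V/def2-TZVP should lie within 1.0 kcal/mol of that: in the class itself that held for eight of ten or more of the steps. If nothing is added, this step's barrier at M06-2X/def2-TZVP is 1.2 kcal/mol off the one at ωB97M-V/def2-TZVP; once the median is added the distance is 0.2 kcal/mol (the sum: 64.9 kcal/mol): within the allowance. The 73 steps counted include this step.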